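`[CH:5]#[N+:6][O-:2].C[C:3](C)=[CH:1]Cl`

Two bonds have to be made: C5-C3 forms between the carbon end of `[CH:5]#[N+:6][O-:2]` and the dimethyl-substituted carbon of `C[C:3](C)=[CH:1]Cl`, and O2-C1 forms between the oxide oxygen and the carbon that bears the chlorine. No bond is broken outright. As drawn, C5-N6 goes from a triple bond to a double bond, and C3-C1 drops to a single bond. With labels the whole step reads `[CH:5]#[N+:6][O-:2].C[C:3](C)=[CH:1]Cl>>C[C:3]1(C)[CH:5]=[N:6][O:2][C@@H:1]1Cl`. In the three-atom partner, C5 carries one hydrogen, N6 a formal positive charge and O2 a formal negative charge; in the product `C[C:3]1(C)[CH:5]=[N:6][O:2][C@@H:1]1Cl` both formal charges are gone. In the alkene, C3 holds two methyl groups, while C1 holds a hydrogen and the chlorine, and C1 becomes a stereocentre bonded to O2. At the saddle point the reacting atoms C5, N6, O2, C1 and C3 form a ring of five atoms.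

The structures tell which atoms join, but they leave the energy open. How high does the saddle point stand above the two separated molecules? And how much does that number depend on the level at which it is evaluated? A convention is needed before any energy is quoted: the level is B3LYP-D3(BJ)/def2-SVP in the gas phase and the energies are given in electronic energy, unless something else is named; a barrier is counted from the separated molecules. The saddle point and the minima on both sides were optimised at that level only, and every other level enters as a single point on those same structures.

The shifts come before the absolute values. For the Minnesota-type level with the triple-zeta basis, going from B3LYP-D3(BJ)/def2-SVP to M06-2X/6-311+G(d,p)//B3LYP-D3(BJ)/def2-SVP, in electronic energy in the gas phase, raises the barrier, counted from the separated molecules, by 4.6 kcal/mol. For the range-separated level, going from B3LYP-D3(BJ)/def2-SVP to ωB97X-D/def2-SVP//B3LYP-D3(BJ)/def2-SVP, in electronic energy in the gas phase, raises the barrier, counted from the separated molecules, by 4.3 kcal/mol.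

What are the barriers themselves, taken in the same order of levels? In the calculation, with the saddle point and the minima on both sides kept as optimised at B3LYP-D3(BJ)/def2-SVP, the barrier in electronic energy above the separated molecules in the gas phase comes to 14.7 kcal/mol at B3LYP-D3(BJ)/def2-SVP, 19.3 kcal/mol at M06-2X/6-311+G(d,p) and 19.0 kcal/mol at ωB97X-D/def2-SVP.

The remaining question is what the closed ring is worth against the two separate reactants. The geometry's own level yields a reaction energy in electronic energy between the separate, relaxed molecules of the two sides at B3LYP-D3(BJ)/def2-SVP in the gas phase that comes to -41.5 kcal/mol. The next single point yields a reaction energy in electronic energy between the separate, relaxed molecules of the two sides at M06-2X/6-311+G(d,p)//B3LYP-D3(BJ)/def2-SVP in the gas phase that comes to -48.6 kcal/mol. The third level returns a reaction energy in electronic energy between the separate, relaxed molecules of the two sides at ωB97X-D/def2-SVP//B3LYP-D3(BJ)/def2-SVP in the gas phase that comes to -47.1 kcal/mol.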